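`COC(=O)[C:1](C#N)=[N+:2]=[N-:7].CC[C:9](C)=[S:6]`

Which bonds have to be made, and which broken, between C1, N2, N7, S6 and C9 in `COC(=O)[C:1](C#N)=[N+:2]=[N-:7].CC[C:9](C)=[S:6]>>CC[C@:9]1(C)[N:7]=[N:2][C@@:1](C#N)(C(=O)OC)[S:6]1`?

As drawn, from left to right, this step is a 1,3-dipolar cycloaddition of a diazo compound to a thiocarbonyl group.

Two bonds form: C1-S6 and N7-C9. No bond breaks outright. C1-N2 drops to a single bond, and S6-C9 drops to a single bond. Between N2 and N7 the drawing has a double bond on both sides of the arrow.

What are the two molecules? The left one is the diazo compound. Its chain of three atoms runs C1, N2, N7, with a formal positive charge on N2 and a formal negative charge on N7. The right one is a thiocarbonyl compound of four carbons, in which C9 is double-bonded to S6.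

What sits at the reacting atoms? C1 carries a cyano group and a methyl ester group, and C9 carries a methyl group and an ethyl group. Neither carbon bears a hydrogen. N2, N7 and S6 carry no substituent at all.

What is new in the product? The product is a ring of five atoms. In it, S6 bridges C1 and C9 on one side, and the N2 and N7 pair bridges them on the other. C1 now bears the cyano group, the ester group, N2 and S6, while C9 bears the methyl group, the ethyl group, N7 and S6. Both carbons are drawn as stereocentres with a defined configuration, and the drawn product has no formal charges.

The geometries come from B3LYP-D3(BJ)/def2-SVP; the barriers, electronic energies in the gas phase, count from the separated molecules.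

From M06-2X/def2-TZVP to ωB97M-V/def2-TZVP this step's barrier goes from 15.2 kcal/mol to 13.5 kcal/mol: by -1.7 kcal/mol. The 30 steps of its class computed alike show -1.0 kcal/mol in the median for that change, eight of ten between -1.6 kcal/mol and -0.4 kcal/mol: this step lies under the lower end of that span. In eight of ten or more of these steps the class's median, added to the barrier at M06-2X/def2-TZVP, gave the barrier at ωB97M-V/def2-TZVP to within 0.6 kcal/mol: on a next step of the class computed alike allow for that much. This step's own sum, 14.2 kcal/mol, misses its barrier at ωB97M-V/def2-TZVP by 0.7 kcal/mol: more than the allowance; with nothing added the two barriers lie 1.7 kcal/mol apart; this step is itself among the 30 steps counted.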